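The question is how high the barrier of the step `C/[C:8](=[N:7]\c1ccoc1)[O:6][c:2]1ccccc1>>C[C:8]([N:7](c1ccoc1)[c:2]1ccccc1)=[O:6]` stands, and which of its several values is meant when one says "the barrier".

In the reactant, an unsubstituted phenyl ring is attached through C2 to O6, and a furan ring sits on N7. C8 bears a methyl group, a single bond to O6 and a double bond to N7. C2-N7 forms and C2-O6 breaks, so the phenyl ring moves from O6 to N7. O6-C8 rises to a double bond, and C8-N7 drops to a single bond. The step drawn here, read from left to right, is a Chapman rearrangement.

The forecaster pictured C2 bonded to both O6 and N7 at the transition state. The forecaster reasoned that negative charge building on the phenyl ring should be poorly stabilized, since that ring bears no withdrawing substituent. The forecaster thought that the furan ring on N7 could help the nitrogen but could not compensate. The forecaster judged that the amide carbonyl of the product would outweigh the lost aryl ether linkage, so it expected a step that runs downhill.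

Barriers are counted from the reactant at its lowest located minimum; unless something else is named they are given in electronic energy, in the gas phase, at ωB97M-V/def2-TZVP//B3LYP-D3(BJ)/def2-SVP. The calculation finds a 42.9 kcal/mol barrier in electronic energy above the reactant at its lowest located minimum at ωB97M-V/def2-TZVP//B3LYP-D3(BJ)/def2-SVP in the gas phase. The blind forecast of 40.0 kcal/mol for the barrier in electronic energy above the reactant at its lowest located minimum at ωB97M-V/def2-TZVP//B3LYP-D3(BJ)/def2-SVP in the gas phase lies 2.9 kcal/mol under the calculated value.

What happens as the kind of energy changes? The first correction leads to a 41.1 kcal/mol barrier in electronic energy with zero-point energy above the reactant at its lowest located minimum at ωB97M-V/def2-TZVP//B3LYP-D3(BJ)/def2-SVP in the gas phase. Next in line stands a 41.1 kcal/mol barrier in enthalpy above the reactant at its lowest located minimum at ωB97M-V/def2-TZVP//B3LYP-D3(BJ)/def2-SVP in the gas phase.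

The next quantity is the height of the saddle point once the thermal and entropy terms of the molecules at a set temperature are counted in. For this quantity the saddle point lies at a 41.7 kcal/mol barrier in free energy (harmonic, 1 atm) above the reactant at its lowest located minimum at ωB97M-V/def2-TZVP//B3LYP-D3(BJ)/def2-SVP in the gas phase. A different treatment of the low modes brings a 41.3 kcal/mol barrier in free energy (low modes after Grimme, 1 atm) above the reactant at its lowest located minimum at ωB97M-V/def2-TZVP//B3LYP-D3(BJ)/def2-SVP in the gas phase. The standard state comes at the end of this series, with a 41.7 kcal/mol barrier in free energy (harmonic, 1 M) above the reactant at its lowest located minimum at ωB97M-V/def2-TZVP//B3LYP-D3(BJ)/def2-SVP in the gas phase and a 41.3 kcal/mol barrier in free energy (low modes after Grimme, 1 M) above the reactant at its lowest located minimum at ωB97M-V/def2-TZVP//B3LYP-D3(BJ)/def2-SVP in the gas phase.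

Where else can the count begin? The minimum at the reactant end of the path is a starting point of its own, and from it the climb comes to a 42.9 kcal/mol barrier in electronic energy above the minimum at the reactant end of the path at ωB97M-V/def2-TZVP//B3LYP-D3(BJ)/def2-SVP in the gas phase.

Now for where the step leads. The path has a reaction energy in electronic energy between the minima at the two ends of the path at ωB97M-V/def2-TZVP//B3LYP-D3(BJ)/def2-SVP in the gas phase that comes to -15.6 kcal/mol. It also carries a reaction energy in electronic energy between the minima at the two ends of the path at B3LYP-D3(BJ)/def2-SVP in the gas phase that comes to -16.2 kcal/mol. The step further shows a reaction energy in electronic energy between the separate, relaxed molecules of the two sides at ωB97M-V/def2-TZVP//B3LYP-D3(BJ)/def2-SVP in the gas phase that comes to -18.4 kcal/mol. The blind forecast of -18.0 kcal/mol for the reaction energy in electronic energy between the separate, relaxed molecules of the two sides at ωB97M-V/def2-TZVP//B3LYP-D3(BJ)/def2-SVP in the gas phase lies 0.4 kcal/mol over the calculated value and counts as a hit.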